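Start with the drawing: `CC(=O)O[C:8]1=[C:4](C#N)[C:7](=[O:5])[C:2](=[O:6])[O:9]1>>CC(=O)O[C:8]([C:4](C#N)=[C:7]=[O:5])=[O:9].[C-:2]#[O+:6]`. What sits on the reacting atoms? C2 carries the exocyclic oxygen O6 and is bonded to the ring oxygen O9 and to C7. C7 carries its own exocyclic oxygen, O5. Next to C7 stands C4 with the cyano group. C8 carries the acetoxy group and closes the five-membered ring through O9. Which bonds have to go? You can read them off: O9-C2 and C2-C7, both at C2.

As drawn, from left to right, this step is a loss of carbon monoxide from a furan-2,3-dione to an alpha-oxoketene.

So C2 leaves with O6 as carbon monoxide, and what remains of the ring opens into a chain. In that chain C7-C4 rises to a double bond, C4-C8 drops to a single bond, and O9-C8 rises to a double bond, while in the carbon monoxide C2-O6 rises to a triple bond.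

What would you predict from the structures alone? The forecaster reasoned that this ring would need heating to give up its carbon monoxide. It expected the cyano group to lower the barrier slightly. The forecaster reasoned that two single bonds would be traded for a triple bond and one further pi bond. It expected the reaction to be close to thermoneutral and slightly downhill.

How high is the saddle point, then? What follows is electronic energy at ωB97M-V/def2-TZVP on geometries from B3LYP-D3(BJ)/def2-SVP in the gas phase, with each barrier counted from the reactant at its lowest located minimum, wherever nothing else is named. The climb comes to a barrier of 18.5 kcal/mol above the reactant at its lowest located minimum, in electronic energy at ωB97M-V/def2-TZVP//B3LYP-D3(BJ)/def2-SVP in the gas phase. The blind forecast of 32.0 kcal/mol for the barrier in electronic energy above the reactant at its lowest located minimum at ωB97M-V/def2-TZVP//B3LYP-D3(BJ)/def2-SVP in the gas phase lies 13.5 kcal/mol over the calculated value.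

Now change the kind of energy. Zero-point energy is the vibrational energy that a molecule keeps even at absolute zero. With it included, you have a barrier of 16.0 kcal/mol above the reactant at its lowest located minimum, in electronic energy with zero-point energy at ωB97M-V/def2-TZVP//B3LYP-D3(BJ)/def2-SVP in the gas phase. Enthalpy gives a barrier of 16.7 kcal/mol above the reactant at its lowest located minimum, in enthalpy at ωB97M-V/def2-TZVP//B3LYP-D3(BJ)/def2-SVP in the gas phase. Free energy comes next, with a barrier of 15.1 kcal/mol above the reactant at its lowest located minimum, in free energy (harmonic, 1 atm) at ωB97M-V/def2-TZVP//B3LYP-D3(BJ)/def2-SVP in the gas phase. And the low modes? Their separate treatment leaves you with a barrier of 15.3 kcal/mol above the reactant at its lowest located minimum, in free energy (low modes after Grimme, 1 atm) at ωB97M-V/def2-TZVP//B3LYP-D3(BJ)/def2-SVP in the gas phase. Change the standard state and you find a barrier of 15.1 kcal/mol above the reactant at its lowest located minimum, in free energy (harmonic, 1 M) at ωB97M-V/def2-TZVP//B3LYP-D3(BJ)/def2-SVP in the gas phase. The low-mode version of that is a barrier of 15.3 kcal/mol above the reactant at its lowest located minimum, in free energy (low modes after Grimme, 1 M) at ωB97M-V/def2-TZVP//B3LYP-D3(BJ)/def2-SVP in the gas phase.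

From where do you count? The minimum at the reactant end of the path is a starting point of its own, and from it you have a barrier of 18.5 kcal/mol above the minimum at the reactant end of the path, in electronic energy at ωB97M-V/def2-TZVP//B3LYP-D3(BJ)/def2-SVP in the gas phase.

Where does the step lead? The path shows a 3.9 kcal/mol reaction energy between the minima at the two ends of the path, in electronic energy at ωB97M-V/def2-TZVP//B3LYP-D3(BJ)/def2-SVP in the gas phase. You also find a 10.6 kcal/mol reaction energy between the minima at the two ends of the path, in electronic energy at B3LYP-D3(BJ)/def2-SVP in the gas phase. The step carries a 7.0 kcal/mol reaction energy between the separate, relaxed molecules of the two sides, in electronic energy at ωB97M-V/def2-TZVP//B3LYP-D3(BJ)/def2-SVP in the gas phase. The blind forecast of -3.0 kcal/mol for the reaction energy in electronic energy between the separate, relaxed molecules of the two sides at ωB97M-V/def2-TZVP//B3LYP-D3(BJ)/def2-SVP in the gas phase lies 10.0 kcal/mol under the calculated value.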